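`C[N:3](O)[CH:8]=[CH2:6].O=[C:1]=[NH:5]`

Let me list the bonds. N3-C1 forms. N5-H6 forms. H6-C6 breaks. N3-C8 breaks. That makes two new bonds and two lost ones, and I want to see where each atom sits.

The partners are `C[N:3](O)[CH:8]=[CH2:6]` and `O=[C:1]=[NH:5]`. In the vinyl compound N3 carries a methyl group, a hydroxyl group and the vinyl carbon C8. C8 is doubly bonded to C6, and C6 holds H6. In the other partner C1 is the central carbon, with an oxygen on one side and N5 on the other.

The products are `[CH:6]#[CH:8]` and `C[N:3](O)[C:1](=O)[NH2:5]`. N3 has left C8 and now holds C1. H6 has left C6 and now sits on N5. The two vinyl carbons remain as a two-carbon fragment with a triple bond between them, and C1-N5 has dropped from a double bond to a single bond.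

I trace the reacting atoms round: N3, C1, N5, H6, C6, C8, and back to N3. That is a ring of six atoms at the transition state.

Now my questions. Where do the atoms stand at the start of the bond changes? Does N3 let go of C8 while it takes hold of C1, or one after the other? Do the two bonds to H6 change in step? Where on the path is the transition state? How high is the barrier?

Two conventions must be fixed. On the electronic side, bond orders are Wiberg bond orders in the IAO basis and charges are IAO charges. On the energy side, unless something else is named, an energy here is an electronic energy at B3LYP-D3(BJ)/def2-SVP in the gas phase, and a barrier is counted from the complex of the two partners.

I begin at the reactant end and look at the gap from N3 to C1 and at the position of H6. 1% into the stretch of the path in which the bonds change, the electronic energy at B3LYP-D3(BJ)/def2-SVP in the gas phase stands at 9.6 kcal/mol above the complex of the two partners; N3-C1 is 2.24 Å long (bond order 0.17), N5-H6 is 2.77 Å long (0.00), H6-C6 is 1.09 Å long (0.95), N3-C8 is 1.42 Å long (1.06).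

Next I take the two bonds at N3, one new and one to be lost. In the calculation, along the path N3-C8 lags behind N3-C1. I pin that down with positions: N3-C1 reaches half of its change at 44% of the stretch of the path in which the bonds change, and N3-C8 reaches half of its change at 72% of that stretch.

Now the hydrogen, with one bond to give up and one to take on. The computed path says that along the path H6-C6 and N5-H6 change together.

What is the overall shape of the path? As computed, the path runs in two stages through a single transition state, with no minimum between them.

Where is the top? I find that the transition state comes at 76% of the stretch of the path in which the bonds change. In terms of bond progress, judged by how far the bond changes have come, the transition state is late.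

How high is that top? The path's own level yields a barrier in electronic energy above the complex of the two partners at B3LYP-D3(BJ)/def2-SVP in the gas phase that comes to 50.2 kcal/mol. The second level on the same geometry yields a barrier in electronic energy above the complex of the two partners at ωB97M-V/def2-TZVP//B3LYP-D3(BJ)/def2-SVP in the gas phase that comes to 49.5 kcal/mol.

Finally I go to the product end and check all four bonds once again. 100% into the stretch of the path in which the bonds change, the electronic energy at B3LYP-D3(BJ)/def2-SVP in the gas phase stands at 37.5 kcal/mol above the complex of the two partners; N3-C1 is 1.39 Å long (bond order 1.07), N5-H6 is 1.02 Å long (0.86), H6-C6 is 2.14 Å long (0.03), N3-C8 is 2.31 Å long (0.08).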